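The case pairs a three-atom unit with a two-carbon partner. In `C[C-:7](O)[NH+:5]=[CH2:3]` the central atom N5 carries a hydrogen and a formal positive charge and is drawn with a double bond to C3, an unsubstituted methylene end. On its other side stands C7, which bears the formal negative charge, a methyl group and a hydroxyl group. The partner `O[CH:8]=[CH2:2]` is an alkene in which C8 carries a hydroxyl group and C2 is a plain methylene end. The two ends of each molecule are thus unlike: one substituted carbon and one bare methylene carbon in both.

The product `C[C:7]1(O)[CH2:2][CH:8](O)[CH2:3][NH:5]1` is a saturated ring of five atoms, four carbons and one nitrogen, with both formal charges gone. Reading the labels across the arrow, two bonds form: C7-C2 closes between the carbon with methyl and hydroxyl groups and the methylene end of the alkene, and C8-C3 closes between the hydroxyl-bearing alkene carbon and the methylene end next to nitrogen. C8-C2 drops to a single bond, and so does C3-N5. In the transition state the reacting atoms C7, N5, C3, C8 and C2 form a ring of five atoms.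

The drawings leave several things open. Does the path have an intermediate between the two bond formations? Where along the bond changes does the energy maximum lie, and how high is it? How do the two new bonds stand relative to each other at that maximum?

Two conventions are needed for what comes next. Throughout, charges are IAO charges and bond orders are Wiberg bond orders in the IAO basis. For the energies, the level is B3LYP-D3(BJ)/def2-SVP in the gas phase and the energies are given in electronic energy, unless something else is named; a barrier is counted from the complex of the two partners.

On the matter of an intermediate, the path runs in one stage. The place to look next is the top of the profile, and there the two carbon-carbon gaps across which the ring must close. In the computed path, 33% into the stretch of the path in which the bonds change, the electronic energy at B3LYP-D3(BJ)/def2-SVP in the gas phase stands at 13.9 kcal/mol above the complex of the two partners; C7-C2 is 2.50 Å long (bond order 0.20), C8-C3 is 2.46 Å long (0.24). This point is the saddle point itself: the transition state comes at 33% of the stretch of the path in which the bonds change, and judged by how far the bond changes have come, the transition state is early. On the relative standing of the two new bonds, C8-C3 and C7-C2 are about equally far along at the transition state.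

The height of the climb is then the quantity of interest for the kinetics of this step. The geometry level yields a barrier of 13.9 kcal/mol in electronic energy above the complex of the two partners at B3LYP-D3(BJ)/def2-SVP in the gas phase. A single-point evaluation on the same geometries returns a barrier of 10.7 kcal/mol in electronic energy above the complex of the two partners at ωB97M-V/def2-TZVP//B3LYP-D3(BJ)/def2-SVP in the gas phase.

Beyond the saddle point, what remains to be followed is the closing of the same two gaps, together with the energy on the product side of the profile. The midpoints of the two bond formations are located individually: C7-C2 reaches half of its change at 54% of the stretch of the path in which the bonds change, and C8-C3 reaches half of its change at 50% of that stretch. A further station toward the product end shows the distances and bond orders of the ring-closing contacts once the maximum lies behind: 77% into the stretch of the path in which the bonds change, the electronic energy at B3LYP-D3(BJ)/def2-SVP in the gas phase stands at 18.3 kcal/mol below the complex of the two partners; C7-C2 is 2.01 Å long (bond order 0.74), C8-C3 is 1.83 Å long (0.83).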